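`Fc1ccc([C:4]#[N+:6][CH2-:7])cc1.CS[C:2]#[CH:9]>>CS[C:2]1=[CH:9][C:4](c2ccc(F)cc2)=[N:6][CH2:7]1`

`Fc1ccc([C:4]#[N+:6][CH2-:7])cc1.CC[C:2]#[CH:9]>>CC[C:2]1=[CH:9][C:4](c2ccc(F)cc2)=[N:6][CH2:7]1`

One class holds both reactions shown: taken from left to right as drawn, either one is a 1,3-dipolar cycloaddition of a nitrile ylide to an alkyne.

One group separates the two reactions: the methylthio member has a methylthio group on C2, and the ethyl member has an ethyl group there. On the left-hand side of each stands the same nitrile ylide, with a fluorophenyl ring on C4, the formal positive charge on N6 and the formal negative charge on its methylene end, C7. Beside it stands an alkyne with a hydrogen on C9 and the varied group on C2. On the right-hand side of each stands one molecule with a five-membered ring made of C2, C9, C4, N6 and C7, and with no formal charges. Two bonds form, in both members alike: C4-C9 and C7-C2. No bond is lost outright. C9-C2 drops to a double bond, and the carbon-nitrogen triple bond of the ylide is a double bond in the ring. The varied group stands directly on C2, one of the atoms whose bonds change, on both sides: on the left it is attached to an alkyne carbon, and on the right to a ring carbon that holds the new C7-C2 bond and the double bond to C9.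

Only the level changes; the reaction energies stay electronic and in the gas phase; lower means more negative or less positive, and a lower member is named only where the two differ by more than 1.0 kcal/mol; for both members the reaction energy is taken between the separate, relaxed molecules of the two sides, right-hand side less left-hand side; the structures of reactants and products were optimised once, at B3LYP-D3(BJ)/def2-SVP, and both levels use them. At B3LYP-D3(BJ)/def2-SVP the reaction energy of the methylthio member is -97.3 kcal/mol and that of the ethyl member -93.3 kcal/mol: the methylthio member is lower in reaction energy by 4.0 kcal/mol. The methylthio member has a reaction energy of -91.3 kcal/mol at B3LYP-D3(BJ)/def2-TZVP, the ethyl member one of -87.4 kcal/mol: a difference of 3.9 kcal/mol, and the methylthio member lies lower. On paper, the ethyl member's reaction forwards and the methylthio member's backwards add up to an exchange, whose energy is the ethyl member's reaction energy less the methylthio member's. On going from B3LYP-D3(BJ)/def2-SVP to B3LYP-D3(BJ)/def2-TZVP the reaction energy of the methylthio member shifts by +6.0 kcal/mol, the one of the ethyl member by +5.9 kcal/mol; the difference was +4.0 kcal/mol and becomes +3.9 kcal/mol: a change of 0.1 kcal/mol. For this class the count runs over 330 pairs, which draw on 305 reactions: this change of level shifts a reaction energy by 5.7 kcal/mol and the difference within a pair by 0.3 kcal/mol, median sizes; in eight pairs out of ten the difference changes by at most 0.6 kcal/mol; a lower member is named at B3LYP-D3(BJ)/def2-SVP in 193 pairs; at B3LYP-D3(BJ)/def2-TZVP that member stays lower in 174, gives way in none, and the call is too close in 19; this pair was itself counted for the class. On a further pair from this class, the difference at B3LYP-D3(BJ)/def2-SVP serves as the estimate at B3LYP-D3(BJ)/def2-TZVP, to within 0.6 kcal/mol eight times out of ten; the ranking is kept in 174 of 193 ranked pairs; one reaction energy alone shifts by 5.7 kcal/mol in the median, at least double the 0.3 kcal/mol of a difference; what is measured is the change of level, not the error of either level. The rule, applied to this pair, misses by 0.1 kcal/mol, within the 0.6 kcal/mol allowed; and the methylthio member keeps the lower reaction energy from B3LYP-D3(BJ)/def2-SVP to B3LYP-D3(BJ)/def2-TZVP.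

How often such an estimate holds was counted on some computed cases of the class; for further cases it may hold less often.

On the same geometries the more reliable ωB97M-V/def2-TZVP gives reaction energies of -99.5 kcal/mol for the methylthio member and -96.1 kcal/mol for the ethyl member.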